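I read the drawing before I think about anything else. One ketene is `C[CH:7]=[C:4]=O`. Its terminal carbon, C7, carries a methyl group and a hydrogen. C7 is double-bonded to C4, and C4 is double-bonded to its oxygen. The other ketene is `CCC(C)=[C:2]=[O:1]`. Its central carbon is C2, and its oxygen is O1. The carbon next to C2 carries an ethyl group and a methyl group. Neither C2 nor C4 carries a group of its own.

Now the whole change as drawn: `C[CH:7]=[C:4]=O.CCC(C)=[C:2]=[O:1]>>CC/C(C)=[C:2]1/[C@@H:7](C)[C:4](=O)[O:1]1`.

I go through it atom by atom. C7 ends up bonded to C2. O1 ends up bonded to C4. So two bonds form: C7-C2 and C4-O1. C7-C4 drops to a single bond. C2-O1 drops to a single bond. The drawn product has a four-membered ring. That ring runs through C2, C7, C4 and O1. C4 keeps its own oxygen as a carbonyl oxygen. C7 keeps its methyl group and its hydrogen. C2 stays double-bonded to the carbon with the ethyl and methyl groups, and that double bond lies outside the ring. I am settled on that reading.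

As drawn, from left to right, this step is a [2+2] cycloaddition of two ketenes to a 4-alkylidene beta-lactone (the diketene type).

What should happen? Before any number, I take up the reasoning of a forecaster who saw only these structures. The forecaster reasoned that C7 would be the nucleophile and that C2 would be the electrophile under attack. It reasoned that this attack should pull the two molecules together. The forecaster thought that O1 would gain anionic character from that attack. It reasoned that O1 could close onto C4 only then. So C7-C2 should change before C4-O1, and C4-O1 should still be long at the transition state. The forecaster pictured a single stage, with one transition state and no intermediate. It expected that transition state near the middle of the path. The forecaster argued that the methyl group on C7 would help by making that carbon a stronger nucleophile. It thought that the ethyl and methyl groups beside C2 would hurt by making C2 a weaker electrophile. The forecaster judged these two effects against each other to reach a figure for the barrier.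

Now I go to the calculation, and I fix the ground rules at once. Barriers are counted from the complex of the two partners; unless something else is named they are given in electronic energy, in the gas phase, at B3LYP-D3(BJ)/def2-SVP. The charges are IAO charges and the bond orders are of Wiberg's kind, in the IAO basis.

I follow the path from the complex. The two bonds to watch are the new ones. What do they look like at my first stop?

26% into the stretch of the path in which the bonds change, the electronic energy at B3LYP-D3(BJ)/def2-SVP in the gas phase stands at 20.8 kcal/mol above the complex of the two partners; C7-C2 is 1.85 Å long (bond order 0.48), C4-O1 is 2.83 Å long (0.08).

Where does each of them reach the midpoint of its change? C7-C2 reaches half of its change at 26% of the stretch of the path in which the bonds change. C4-O1 reaches half of its change at 73% of that stretch. As for the sequence, the blind forecast that C7-C2 would change before C4-O1 along the path holds: along the path C4-O1 lags behind C7-C2.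

How high is the pass? The calculation gives a barrier of 22.8 kcal/mol in electronic energy above the complex of the two partners at B3LYP-D3(BJ)/def2-SVP in the gas phase. Beside it stands a barrier of 23.7 kcal/mol in electronic energy above the complex of the two partners at ωB97M-V/def2-TZVP//B3LYP-D3(BJ)/def2-SVP in the gas phase. The blind forecast of 27.0 kcal/mol for the barrier in electronic energy above the complex of the two partners at B3LYP-D3(BJ)/def2-SVP in the gas phase lies 4.2 kcal/mol over the calculated value.

Where on the path does the saddle point sit? The transition state comes at 51% of the stretch of the path in which the bonds change. On its position, the blind forecast that the transition state would be central holds: judged by how far the bond changes have come, the transition state is central.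

I read the two new bonds once more at that spot. 51% into the stretch of the path in which the bonds change, the electronic energy at B3LYP-D3(BJ)/def2-SVP in the gas phase stands at 22.8 kcal/mol above the complex of the two partners; C7-C2 is 1.60 Å long (bond order 0.77), C4-O1 is 2.44 Å long (0.15). The point at 51% of that stretch is not the path's end: its energy stands 50.9 kcal/mol above the minimum at the product end of the path. The step as a whole carries a -28.1 kcal/mol reaction energy in electronic energy between the minima at the two ends of the path at B3LYP-D3(BJ)/def2-SVP in the gas phase.

How many stages does the path have? The blind forecast that the path would run in one stage does not hold: the path runs in two stages through a single transition state, with no minimum between them.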